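A: Looking at `c1ccccc1C[C@@H]1Cc2c(nc(SC)[nH:1][c:8]2=[O:7])NC1=O.[OH2:6]>>C([C@@H]1Cc2c(nc(SC)[n:1][c:8]2[OH:7])NC1=O)c1ccccc1.[OH2:6]`, the forecaster pictured one water bound in a ring arrangement to the amide-like unit of the substrate.

B: What was that water supposed to do there?

A: The water should take up one proton and give away the other in a single concerted act.

B: And what would that cost in energy?

A: The forecaster argued that the water would ease the shift compared with a shift made with no water. It reasoned, mistakenly, that the barrier would have to pay for breaking the two good contacts holding the water in place; in such a relay those contacts tighten into the new O-H bonds. It thought that two covalent bonds would also have to stretch at once, with no outside help in the gas phase.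

B: What did it picture for the two bonds on H6 at the transition state?

A: The forecaster expected both protons in flight, though not perfectly in step. The forecaster judged the carbonyl oxygen a good base. It reasoned that the polarized ring would push electron density toward that oxygen. H6 should therefore sit about the middle of its transfer, or slightly past it toward O7. The forecaster expected the breaking H6-O6 and the forming O7-H6 to be close to equal, with a slight edge for the product side.

B: Now the calculation. What step does it treat?

A: The step is a proton shift from a nitrogen to the oxygen of the carbonyl group beside it, with water carrying the proton.

B: Which atoms should I watch in the drawn structures?

A: In the reactants H1 sits on N1 and H6 sits on O6. C8 lies in the ring beside N1, and O7 stands on C8 outside the ring. In the products the former H6 sits on O7, the former H1 sits on O6, and N1 carries no hydrogen.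

B: On what footing do the energies stand?

A: Both geometries and energies were taken from OrbMol v2 (a neural network potential). The potential approximates ωB97M-V with def2-TZVPD. A small network taught on like steps at the potential's target DFT level adjusted the electronic energies and left the geometries unchanged. The measure is gas-phase electronic energy, from the complex of both partners.

B: How large is the barrier?

A: The step has a 15.2 kcal/mol barrier. The blind forecast of 15.0 kcal/mol for the barrier lies 0.2 kcal/mol under the calculated value. Only one starting conformer and arrangement of the partners was followed.

B: And what separates the two sides of the step?

A: Next comes a 1.2 kcal/mol reaction energy, between the path's two minima, where the products remain together as one complex.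

B: Let us turn to the geometry, with the proton H1 up for inspection.

A: On the nitrogen side, the computation gives N1-H1 of length 1.25 Å at the transition state, against N1-H1 measuring 1.02 Å at the reactant end of the path. On the water side, the optimised structure has H1-O6 at 1.25 Å at the saddle, against H1-O6 measuring 0.98 Å at the path's end.

B: How far has each bond changed at the saddle point?

A: Wiberg bond orders were taken from GFN2-xTB. For the proton H1, the computation shows a bond order of 0.44 for N1-H1 at the saddle and a bond order of 0.43 for H1-O6. For the proton H6, the saddle point has a bond order of 0.43 for H6-O6 and a bond order of 0.41 for O7-H6. The carbon-oxygen bond of the carbonyl group shows a bond order of 1.35 for C8-O7.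

B: Then the lengths on H6, beginning with its bond to the carbonyl oxygen.

A: The saddle point has an O7-H6 length of 1.21 Å at the saddle point, against O7-H6 measuring 0.99 Å at the product end. The blind guess of 1.19 Å for O7-H6 at the saddle point is 0.02 Å shorter than the calculated value.

B: How does that bond compare with the one forming on the water oxygen?

A: H1-O6 at the saddle point, 1.25 Å, is longer than O7-H6, 1.21 Å.

B: And the bond that H6 has to the water oxygen in the reactants?

A: Here the computed structure shows an H6-O6 length of 1.22 Å at the transition state, against H6-O6 measuring 0.98 Å at the path's reactant end. The blind forecast of 1.23 Å for H6-O6 in the transition state is 0.01 Å longer than the calculated value. The electronic energies hold no zero-point energy, and a hydrogen moves in this step.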